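How high is the barrier of this step, and what does that number mean when one saddle point can be quoted in several ways?

Let us begin with the drawing: `C/[C:8]([CH3:1])=[C:9](C)/[CH:7]=[N:5]/c1ccco1>>C[C:8](=[CH2:1])/[C:9](C)=[CH:7]\[NH:5]c1ccco1`. C1 is a methyl carbon on C8, and C8 carries a second methyl group. C9 carries a methyl group of its own and is bonded to C7, the imine carbon. N5 carries the furan ring.

Reading across the arrow, the H1-C1 bond breaks and the H1-N5 bond forms. C1-C8 rises to a double bond and C8-C9 drops to a single bond. C9-C7 rises to a double bond and C7-N5 drops to a single bond.

As drawn, from left to right, this step is a [1,5] sigmatropic shift of hydrogen from a methyl group, cis to the imine carbon and facing the lone pair of nitrogen, to the nitrogen of a 1-azadiene, giving a dienamine.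

The forecaster mistook the methyl carbon-hydrogen bond, which is allylic, for an unactivated one, and reasoned that breaking it would be the costly part. It thought that nitrogen as the receiving end should help somewhat. It expected a barrier a bit below that of a pure hydrocarbon case.

The forecaster reasoned that turning an imine into an enamine would be uphill. It expected the loss of alkene substitution to cost more. The new dienamine conjugation should recover only part of that. The forecaster concluded that the product should lie above the reactant in energy.

Now we need a convention for the numbers. Here the level is ωB97M-V/def2-TZVP//B3LYP-D3(BJ)/def2-SVP in the gas phase, energies are told in electronic energy and a barrier is measured from the reactant at its lowest located minimum, save where something else is named.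

The calculation finds a 32.5 kcal/mol barrier in electronic energy above the reactant at its lowest located minimum at ωB97M-V/def2-TZVP//B3LYP-D3(BJ)/def2-SVP in the gas phase. The blind forecast of 33.0 kcal/mol for the barrier in electronic energy above the reactant at its lowest located minimum at ωB97M-V/def2-TZVP//B3LYP-D3(BJ)/def2-SVP in the gas phase came out 0.5 kcal/mol too high, which counts as a hit.

Let us walk through the kinds of energy, one at a time. With zero-point energy included, the saddle point shows a 29.6 kcal/mol barrier in electronic energy with zero-point energy above the reactant at its lowest located minimum at ωB97M-V/def2-TZVP//B3LYP-D3(BJ)/def2-SVP in the gas phase. Enthalpy brings a 28.9 kcal/mol barrier in enthalpy above the reactant at its lowest located minimum at ωB97M-V/def2-TZVP//B3LYP-D3(BJ)/def2-SVP in the gas phase. Free energy in its harmonic form brings a 30.8 kcal/mol barrier in free energy (harmonic, 1 atm) above the reactant at its lowest located minimum at ωB97M-V/def2-TZVP//B3LYP-D3(BJ)/def2-SVP in the gas phase. The treatment of the low modes brings a 30.5 kcal/mol barrier in free energy (low modes after Grimme, 1 atm) above the reactant at its lowest located minimum at ωB97M-V/def2-TZVP//B3LYP-D3(BJ)/def2-SVP in the gas phase.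

The standard state of a free energy for a dissolved substance is the reference concentration at which that substance's free energy is counted. On that reference, the harmonic form shows a 30.8 kcal/mol barrier in free energy (harmonic, 1 M) above the reactant at its lowest located minimum at ωB97M-V/def2-TZVP//B3LYP-D3(BJ)/def2-SVP in the gas phase. The low-mode form shows a 30.5 kcal/mol barrier in free energy (low modes after Grimme, 1 M) above the reactant at its lowest located minimum at ωB97M-V/def2-TZVP//B3LYP-D3(BJ)/def2-SVP in the gas phase.

Next, keep the geometries and change the level: the barrier in electronic energy above the reactant at its lowest located minimum in the gas phase, always with the saddle point and the minima on both sides as optimised at B3LYP-D3(BJ)/def2-SVP, comes to 29.5 kcal/mol at B3LYP-D3(BJ)/def2-SVP, 34.1 kcal/mol at B3LYP/6-31G(d), 31.5 kcal/mol at B3LYP-D3(BJ)/def2-TZVP, 32.1 kcal/mol at ωB97X-D/def2-TZVP and 32.5 kcal/mol at ωB97M-V/def2-TZVP. Each of these can also be read against the level of the geometry itself. Going from B3LYP-D3(BJ)/def2-SVP to B3LYP/6-31G(d)//B3LYP-D3(BJ)/def2-SVP, in electronic energy in the gas phase, raises the barrier, counted from the reactant at its lowest located minimum, by 4.6 kcal/mol. Going from B3LYP-D3(BJ)/def2-SVP to B3LYP-D3(BJ)/def2-TZVP//B3LYP-D3(BJ)/def2-SVP, in electronic energy in the gas phase, raises the barrier, counted from the reactant at its lowest located minimum, by 2.0 kcal/mol. Going from B3LYP-D3(BJ)/def2-SVP to ωB97X-D/def2-TZVP//B3LYP-D3(BJ)/def2-SVP, in electronic energy in the gas phase, raises the barrier, counted from the reactant at its lowest located minimum, by 2.6 kcal/mol.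

Solvent comes last. At B3LYP-D3(BJ)/def2-SVP, in electronic energy, a conductor-like polarizable continuum model of acetonitrile in place of the gas phase raises the barrier, counted from the reactant at its lowest located minimum, by 1.1 kcal/mol. The other solvent appears in two continuum treatments. At B3LYP-D3(BJ)/def2-SVP, in electronic energy, a conductor-like polarizable continuum model of toluene in place of the gas phase moves the barrier, counted from the reactant at its lowest located minimum, by 0.5 kcal/mol: the two values count as about the same. At B3LYP-D3(BJ)/def2-SVP, in electronic energy, the SMD (solvation model based on density) continuum model of toluene in place of the gas phase moves the barrier, counted from the reactant at its lowest located minimum, by 0.3 kcal/mol: the two values count as about the same.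

That leaves the question of where the step leads. This step has a reaction energy that comes to 3.3 kcal/mol in electronic energy between the minima at the two ends of the path at ωB97M-V/def2-TZVP//B3LYP-D3(BJ)/def2-SVP in the gas phase. The same path has a reaction energy that comes to 5.2 kcal/mol in electronic energy between the minima at the two ends of the path at B3LYP-D3(BJ)/def2-SVP in the gas phase. The calculation also gives a reaction energy that comes to 6.8 kcal/mol in electronic energy between the reactant and the product, each at its lowest located minimum at ωB97M-V/def2-TZVP//B3LYP-D3(BJ)/def2-SVP in the gas phase. The blind forecast of 6.0 kcal/mol for the reaction energy in electronic energy between the reactant and the product, each at its lowest located minimum at ωB97M-V/def2-TZVP//B3LYP-D3(BJ)/def2-SVP in the gas phase came out 0.8 kcal/mol too low, which counts as a hit.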